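Which bonds change when this ring gives up carbon dioxide, and how high is the barrier?

Let us start with what sits at the reacting atoms in the step as drawn, `C[c:9]1[n:7][n:2](-c2cccc(-c3ccoc3)c2)[c:5](=O)[o:8]1>>C[C:9]#[N+:7][N-:2]c1cccc(-c2ccoc2)c1.O=[C:5]=[O:8]`. A methyl group sits on C9. N2 bears a benzene ring, and that benzene ring carries a furan ring at its meta position, joined through a furan carbon with no bond to the furan oxygen. C5 bears a carbonyl oxygen outside the ring. N7 and O8 bear no group at all.

As drawn, from left to right, this step is a loss of carbon dioxide from a 1,3,4-oxadiazol-2(3H)-one to a nitrile imine.

The drawn ring of the reactant has five atoms. Read around it, they are C9, N7, N2, C5 and O8, and then C9 again. C9 and N7 are joined by a double bond as drawn, while N2 is bonded to N7, to C5 and to the benzene ring. O8 is the ring oxygen, bonded to both C5 and C9.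

Two ring bonds break in this step: C9-O8 and N2-C5. Cutting both divides the ring into two pieces, one holding C5 with its two oxygens, the other holding C9, N7 and N2. The methyl group, the benzene ring and the furan ring stay as they are drawn. C5-O8 rises to a double bond, which gives carbon dioxide, with C5 doubly bonded to each oxygen. C9-N7 rises to a triple bond. In the nitrile imine, N7 bears a formal positive charge, and N2 bears a formal negative charge beside its benzene ring.

In this class one molecule passes through the saddle point; level, geometries and harmonic frequencies: B3LYP-D3(BJ)/def2-SVP, gas phase; both barriers count from the reactant at its lowest located minimum. The energy that vibrations keep at absolute zero, the zero-point energy, differs between starting point and saddle point: that difference is added. The barrier goes from 54.0 kcal/mol in electronic energy to 50.4 kcal/mol with zero-point energy: by -3.6 kcal/mol. Over 83 counted reactions of the class: a median of -3.3 kcal/mol, -3.6 kcal/mol to -3.0 kcal/mol for four in five. A margin of 0.3 kcal/mol around the electronic barrier less 3.3 kcal/mol took in at least four in five of these reactions: keep it for a further reaction. What the median correction gives here, 50.7 kcal/mol, misses the computed 50.4 kcal/mol by 0.3 kcal/mol: inside the margin.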